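`[CH:2]#[N+:6][O-:4].CCN(C)[C:3]#[N:5]>>CCN(C)[c:3]1[o:4][n:6][cH:2][n:5]1`

`Br[C:2]#[N+:6][O-:4].CCN(C)[C:3]#[N:5]>>CCN(C)[c:3]1[o:4][n:6][c:2](Br)[n:5]1`

The two reactions shown share their class: either one, taken from left to right as drawn, is a 1,3-dipolar cycloaddition of a nitrile oxide to a cyano group.

One change separates the two: the hydrogen member carries a hydrogen atom on C2 where the bromo member carries a bromine atom. On each side of the arrow that group sits directly on C2, and C2 is one of the atoms whose bonds change.

The left-hand side of each member holds two separate molecules. One is the nitrile oxide, a chain of C2, N6 and O4 with a triple bond between C2 and N6, a positive formal charge on N6 and a negative one on O4. The other, in both members, has a cyano group, C3 triple-bonded to N5, with C3 attached to an amine nitrogen bearing an ethyl and a methyl group.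

The right-hand side holds one molecule, with a ring of five atoms running C2, N5, C3, O4, N6 and back to C2. It has two bonds that the left-hand side lacks: C2-N5 and O4-C3. These close the ring. No atom pair bonded on the left is parted on the right. What is gone are the two triple bonds, C2-N6 and N5-C3, each now a ring bond, and the formal charges on N6 and O4.

Only the medium changes; the reaction energies stay electronic and at B3LYP-D3(BJ)/def2-SVP; the structures of reactants and products were optimised once, in the gas phase, and both media use them; one definition serves both members: right-hand side less left-hand side, taken between the separate, relaxed molecules of the two sides; lower means further towards the negative; at 1.0 kcal/mol or less apart, two reaction energies are too close to call.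

Taken in the gas phase, the reaction energy is -64.7 kcal/mol in the hydrogen member's case and -70.6 kcal/mol in the bromo member's: a difference of 5.9 kcal/mol, and the bromo member lies lower.

The reaction energies in a conductor-like polarizable continuum model of toluene are -62.1 kcal/mol (the hydrogen member) and -68.4 kcal/mol (the bromo member); the bromo member's reaction energy is the lower of the two, by 6.3 kcal/mol.

Run the bromo member's reaction forwards and the hydrogen member's backwards, on paper: the energy of that exchange is the bromo member's reaction energy less the hydrogen member's.

The hydrogen member's reaction energy shifts by +2.6 kcal/mol between the gas phase and the conductor-like model of toluene; the bromo member's shifts by +2.2 kcal/mol; the difference between the two changes by 0.4 kcal/mol, from -5.9 kcal/mol to -6.3 kcal/mol.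

In this class, where 60 pairs of 45 reactions are counted, the median shift of a reaction energy is 1.9 kcal/mol in size, the median change of a difference 0.4 kcal/mol; eight in ten differences change by 0.6 kcal/mol or less; a lower member is named in the gas phase in 39 pairs; in the conductor-like model of toluene that member stays lower in 37, gives way in none, and the call is too close in 2; this pair is one of the pairs counted for the class.

Looking ahead to the next pair of this class, take the difference in the conductor-like model of toluene to be its value in the gas phase: within 0.6 kcal/mol of that value eight times out of ten; in 37 of the 39 ranked pairs the lower member stays the same; for a single reaction energy the median shift is 1.9 kcal/mol: at least twice a difference's 0.4 kcal/mol; whether the continuum model is right in itself, these counts do not say.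

For this pair the rule is off by 0.4 kcal/mol, a miss within the 0.6 kcal/mol that covers eight pairs in ten; the bromo member stays the lower member, in the gas phase and in the conductor-like model of toluene.

How often such an estimate holds was counted on some computed cases of the class; for further cases it may hold less often.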